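We start with the groups around the reacting atoms in `C[C:4](=[O:1])[O:3][CH2:6][CH2:7]c1ccc(C(F)(F)F)cc1>>C[C:4]([OH:1])=[O:3].FC(F)(F)c1ccc([CH:7]=[CH2:6])cc1`. C7 carries H7 and the aryl ring with its para trifluoromethyl group. Its neighbour C6 is a methylene joined to the ester oxygen O3. On the other side of O3 sits C4, which carries a methyl group and the carbonyl oxygen O1.

As drawn, from left to right, this step is an ester pyrolysis (syn elimination of an acid from a carboxylic or carbonic ester).

Reading the drawing, H7-O1 forms, while H7-C7 and C6-O3 break. C7-C6 rises to a double bond. C4-O1 drops to a single bond and O3-C4 rises to a double bond. We can trace the loop with a finger: O1, H7, C7, C6, O3 and C4 make a ring of six atoms at the transition state.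

Now we set down what one would look for from these structures alone. From them one would expect a single concerted stage through one saddle point. The forecaster reasoned that two sigma bonds would have to loosen at once. The forecaster concluded that the benzylic position and the electron-poor ring should pull the barrier slightly below that of a simple alkyl acetate. The forecaster thought that negative charge at C7 would be eased by the aryl ring and its trifluoromethyl group, while positive charge on C6 would find no help from that ring. The forecaster expected the formation of H7-O1 to run ahead of the cleavage of C6-O3. The transition state should lie roughly midway.

We turn to the calculation and put two conventions on the board. The setting, unless another is named: electronic energy, B3LYP-D3(BJ)/def2-SVP, the gas phase, with a barrier measured from the minimum at the reactant end of the path. Bond orders are Wiberg bond orders in the IAO basis.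

Let us put the pen on the three drawn bonds H7-O1, H7-C7 and C6-O3. 4% into the stretch of the path in which the bonds change, the electronic energy at B3LYP-D3(BJ)/def2-SVP in the gas phase stands at 14.5 kcal/mol above the minimum at the reactant end of the path; H7-O1 is 1.79 Å long (bond order 0.05), H7-C7 is 1.10 Å long (0.86), C6-O3 is 1.54 Å long (0.87).

Where does the transition state lie? The transition state comes at 48% of the stretch of the path in which the bonds change.

How far along are the bonds at that saddle point? The blind forecast that the transition state would be central holds: the three forming and breaking bonds have made 54% of their change in bond order at the transition state, on average: by that measure (under 40% early, over 60% late) it is central; where it lies on the way, in per cent of the stretch, is another measure.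

In what sequence do H7-O1 and C6-O3 change? The blind forecast that H7-O1 would change before C6-O3 along the path does not hold: along the path H7-O1 and C6-O3 change together. H7-O1 has made half of its change by 47% of the stretch of the path in which the bonds change, and C6-O3 has made half of its change by 49% of that stretch.

The blind forecast that the path would run in one stage holds: along the path the bonds change in one stage.

How high is that saddle point? The calculation gives a barrier of 47.3 kcal/mol at ωB97M-V/def2-TZVP//B3LYP-D3(BJ)/def2-SVP in the gas phase, in electronic energy, above the minimum at the reactant end of the path. The path itself carries a barrier of 43.3 kcal/mol at B3LYP-D3(BJ)/def2-SVP in the gas phase, in electronic energy, above the minimum at the reactant end of the path. The blind forecast of 42.0 kcal/mol for the barrier in electronic energy above the minimum at the reactant end of the path at B3LYP-D3(BJ)/def2-SVP in the gas phase proved 1.3 kcal/mol too low, which counts as a hit.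

Beyond the saddle point we look once more at O1, H7 and O3. 73% into the stretch of the path in which the bonds change, the electronic energy at B3LYP-D3(BJ)/def2-SVP in the gas phase stands at 32.0 kcal/mol above the minimum at the reactant end of the path; H7-O1 is 0.99 Å long (bond order 0.73), H7-C7 is 1.76 Å long (0.09), C6-O3 is 2.03 Å long (0.18).

From the point at 73% of that stretch the energy has 23.8 kcal/mol yet to fall to the minimum at the product end of the path. The step comes with an 8.2 kcal/mol reaction energy at B3LYP-D3(BJ)/def2-SVP in the gas phase, in electronic energy, between the minima at the two ends of the path.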